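`C=C/[CH:5]=[N+:7](/C)[O-:4].COC[C:8]#[CH:1]`

Look first at the ring of five atoms in which everything happens: C5, N7 and O4 from one molecule, C8 and C1 from the other. The three-atom piece belongs to `C=C/[CH:5]=[N+:7](/C)[O-:4]`. There C5 is a carbon that carries a vinyl group and is drawn with a double bond to N7; N7 bears a methyl group and a formal positive charge; O4 sits on N7 with a formal negative charge. The two-atom piece belongs to `COC[C:8]#[CH:1]`, where C1 is the end of the triple bond that carries a hydrogen and C8 is the inner carbon, the one joined to the methoxymethyl group.

What has to happen to reach `C=C[C@H:5]1[N:7](C)[O:4][C:8](COC)=[CH:1]1`? Read it off the drawings. C5-C1 forms. O4-C8 forms. C5-N7 drops to a single bond, and the triple bond C1-C8 is drawn as a double bond in the product. The product holds a ring of five atoms with the vinyl group still on C5, the methyl group still on N7 and the methoxymethyl group still on C8.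

Now the open questions, and you can keep them in front of you while we walk. Does the path pass through a stop on the way, or does it run through? Where on the path does the transition state lie? How high is it? And how do the two new bonds stand at each place we visit?

Two conventions before any number. For energies: unless something else is named, an energy here is an electronic energy at B3LYP-D3(BJ)/def2-SVP in the gas phase, and a barrier is counted from the complex of the two partners. For bonds: the bond orders are of Wiberg's kind, in the IAO basis.

Start with the shape of the whole walk: the path runs in one stage. You therefore have a single summit to find. Where is it? The calculation locates it for you: the transition state comes at 41% of the stretch of the path in which the bonds change. Stand there and look at the two gaps across the ring, carbon to carbon on one side and oxygen to carbon on the other: at 41% of the stretch of the path in which the bonds change the electronic energy at B3LYP-D3(BJ)/def2-SVP in the gas phase is 16.1 kcal/mol above the complex of the two partners, with C5-C1 at 2.17 Å (bond order 0.35), O4-C8 at 2.08 Å (0.33). How do you classify such a summit? By this measure: judged by how far the bond changes have come, the transition state is early.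

The height of that summit is the number you will want to carry away. The path's own value is a 16.1 kcal/mol barrier in electronic energy above the complex of the two partners at B3LYP-D3(BJ)/def2-SVP in the gas phase. On the same geometries, the second method returns an 18.2 kcal/mol barrier in electronic energy above the complex of the two partners at ωB97M-V/def2-TZVP//B3LYP-D3(BJ)/def2-SVP in the gas phase.

Now step past the summit toward the product. What should you watch? The same two distances and their bond orders, and the energy against the starting complex. As markers on the way, C5-C1 is half changed at 51% of the stretch of the path in which the bonds change, and O4-C8 is half changed at 57% of that stretch. Go on beyond both markers and look at the ring once again: at 73% of the stretch of the path in which the bonds change the electronic energy at B3LYP-D3(BJ)/def2-SVP in the gas phase is 1.8 kcal/mol below the complex of the two partners, with C5-C1 at 1.77 Å (bond order 0.80), O4-C8 at 1.75 Å (0.72).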